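What has to be made and what has to be lost in `F/[CH:1]=[CH:7]/[CH:9]=[CH2:5].COC(=O)C[CH:2]=[O:6]>>COC(=O)C[C@@H:2]1[C@@H:1](F)[CH:7]=[CH:9][CH2:5][O:6]1`? Two new bonds form, C1-C2 and C5-O6. C1-C7, C9-C5 and C2-O6 each drop to a single bond, and C7-C9 rises to a double bond. Which atoms come from where? The diene `[CH2:5]=[CH:9]/[CH:7]=[CH:1]/F` brings C1, C7, C9 and C5, with the fluorine on C1. The heterodienophile `COC(=O)C[CH:2]=[O:6]` brings C2 and O6, and C2 carries the methylene group that leads to the ester. The product closes a six-membered ring of C2, C1, C7, C9, C5 and O6.

The step drawn here, read from left to right, is a hetero-Diels-Alder reaction of a diene with a heterodienophile.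

Where do the structures of this path come from? The saddle point and the minima on both sides were optimised at B3LYP-D3(BJ)/def2-SVP, and every other level in this text is a single point on those geometries. The saddle point is exo, and its reacting atoms form a ring of six atoms.

A barrier taken from a paper is a barrier at some level. Which level is meant, and how far does the number differ from one level to another while the geometries stay as they are? Does the reaction energy differ in the same way? One convention comes in here: unless the sentence names something else, read every energy as electronic energy at B3LYP-D3(BJ)/def2-SVP in the gas phase and every barrier as measured from the separated molecules.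

What does the first of the other levels do to the barrier? Going from B3LYP-D3(BJ)/def2-SVP to B3LYP/6-31G(d)//B3LYP-D3(BJ)/def2-SVP, in electronic energy in the gas phase, raises the barrier, counted from the separated molecules, by 7.8 kcal/mol. And what does another basis set do, with the functional of the geometries kept? Going from B3LYP-D3(BJ)/def2-SVP to B3LYP-D3(BJ)/def2-TZVP//B3LYP-D3(BJ)/def2-SVP, in electronic energy in the gas phase, raises the barrier, counted from the separated molecules, by 5.7 kcal/mol. What remains is the level with another functional and another basis set. Going from B3LYP-D3(BJ)/def2-SVP to M06-2X/6-311+G(d,p)//B3LYP-D3(BJ)/def2-SVP, in electronic energy in the gas phase, raises the barrier, counted from the separated molecules, by 5.7 kcal/mol.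

Those are differences, and a sceptic also wants the barriers themselves. The calculation starts from a barrier of 16.4 kcal/mol above the separated molecules, in electronic energy at B3LYP-D3(BJ)/def2-SVP in the gas phase. The next computed figure is a barrier of 24.2 kcal/mol above the separated molecules, in electronic energy at B3LYP/6-31G(d)//B3LYP-D3(BJ)/def2-SVP in the gas phase. Then comes a barrier of 22.1 kcal/mol above the separated molecules, in electronic energy at B3LYP-D3(BJ)/def2-TZVP//B3LYP-D3(BJ)/def2-SVP in the gas phase. The last barrier to bring in is a barrier of 22.1 kcal/mol above the separated molecules, in electronic energy at M06-2X/6-311+G(d,p)//B3LYP-D3(BJ)/def2-SVP in the gas phase.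

What still has to be known is how the two ends of the step lie to each other. For the product `COC(=O)C[C@H]1OCC=C[C@@H]1F`, the calculation arrives at a reaction energy of -28.8 kcal/mol between the separate, relaxed molecules of the two sides, in electronic energy at B3LYP-D3(BJ)/def2-SVP in the gas phase. The same two ends carry a reaction energy of -22.1 kcal/mol between the separate, relaxed molecules of the two sides, in electronic energy at B3LYP/6-31G(d)//B3LYP-D3(BJ)/def2-SVP in the gas phase. Next stands a reaction energy of -21.5 kcal/mol between the separate, relaxed molecules of the two sides, in electronic energy at B3LYP-D3(BJ)/def2-TZVP//B3LYP-D3(BJ)/def2-SVP in the gas phase. The remaining figure is a reaction energy of -30.7 kcal/mol between the separate, relaxed molecules of the two sides, in electronic energy at M06-2X/6-311+G(d,p)//B3LYP-D3(BJ)/def2-SVP in the gas phase.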